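Take the two molecules as drawn, and read off what sits on the reacting atoms. The nitrile oxide `CC[C:2]#[N+:7][O-:4]` has an ethyl group on C2 and its oxygen, O4, at the end of the chain. The alkyne `C[C:8]#[C:5]CO` has a methyl group on C8 and a hydroxymethyl group on C5. What happens to them? The reaction as drawn is `CC[C:2]#[N+:7][O-:4].C[C:8]#[C:5]CO>>CC[c:2]1[n:7][o:4][c:5](CO)[c:8]1C`. C2-C8 forms, O4-C5 forms, and you end up with a ring of five atoms.

Now make the one change. What do you swap? The hydroxymethyl group on C5 goes, and a bromine atom takes its place, in the alkyne `C[C:8]#[C:5]Br`. The new group sits right on C5, an atom that takes on a new bond in this reaction.

What would you guess from the structures alone? The forecaster reasoned that the hydroxymethyl group would do little to the alkyne beyond what a methyl group would do. It reasoned that the inductive pull of the bromine atom would make C5 more electrophilic, and that this would suit the oxygen end of the nitrile oxide. The forecaster expected the bromo member to have the lower barrier and guessed a figure for the gap between the two.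

Energies are given in electronic energy at ωB97M-V/def2-TZVP//B3LYP-D3(BJ)/def2-SVP in the gas phase and a barrier is counted from the separated molecules, unless something else is named. The blind forecast that the bromo member would have the lower barrier does not hold: the barrier in electronic energy above the separated molecules at ωB97M-V/def2-TZVP//B3LYP-D3(BJ)/def2-SVP in the gas phase for the bromo member, 18.3 kcal/mol, is higher than that for the hydroxymethyl member, 14.0 kcal/mol. On the size of the gap, the blind forecast of 1.5 kcal/mol for the gap by which the bromo member would lie below the other, both barriers taken in electronic energy above the separated molecules at ωB97M-V/def2-TZVP//B3LYP-D3(BJ)/def2-SVP in the gas phase, came out 5.8 kcal/mol too large. In the calculation, the barrier in electronic energy above the separated molecules at ωB97M-V/def2-TZVP//B3LYP-D3(BJ)/def2-SVP in the gas phase of the hydroxymethyl member lies 4.3 kcal/mol below that of the bromo member.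

Now look at each transition state. Start with O4-C5, the new bond at the changed carbon. O4-C5 at the transition state of the bromo member, 2.33 Å, is shorter than that bond at the transition state of the hydroxymethyl member, 2.43 Å. The other new bond is C2-C8. C2-C8 at the transition state of the hydroxymethyl member, 2.20 Å, is shorter than that bond at the transition state of the bromo member, 2.27 Å.

Before you read any bond orders, note that the bond orders are of Wiberg's kind, in the IAO basis, at B3LYP-D3(BJ)/def2-SVP. How far have the two bonds come? The mean share of their change in bond order that the two forming bonds have made at the transition state of the bromo member, 19%, and that at the transition state of the hydroxymethyl member, 20%, are about the same. Within the bromo member, at the transition state of the bromo member, C2-C8 and O4-C5 are about equally far along. How evenly do the bonds change across the pair? The synchronicity at the transition state of the hydroxymethyl member, 0.81, is smaller than that at the transition state of the bromo member, 0.90. And where on the path do you stand? The transition state is early in both members.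

Where does the step end? The reaction energy in electronic energy between the separate, relaxed molecules of the two sides at ωB97M-V/def2-TZVP//B3LYP-D3(BJ)/def2-SVP in the gas phase for the bromo member, -85.2 kcal/mol, is lower than that for the hydroxymethyl member, -82.4 kcal/mol.

Does the barrier go along with the C2-C8 distance at the transition state?

In this pair the lower barrier in electronic energy above the separated molecules at ωB97M-V/def2-TZVP//B3LYP-D3(BJ)/def2-SVP in the gas phase goes with the shorter C2-C8 distance at the transition state.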